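The forecaster could see the drawn structures, the list of bonds that change and the method to be used, and none of the computed numbers. The reactant is `C=C(C)C(C)(C)C(N)CO`, and with its labels it reads `C[C:9](=[CH2:7])[C:8](C)(C)[CH:2](N)[CH2:1]O`. The products are the alkene `C[C:9]([CH3:7])=[C:8](C)C` and the small fragment `N/[CH:2]=[CH:1]\O`. Between reactant and products, C7-H1 forms, while H1-C1 breaks and C8-C2 breaks. C7-C9 drops to a single bond, C8-C9 rises to a double bond, and C1-C2 rises to a double bond as well. C1 carries the hydroxyl group and C2 the amino group. C8 carries two methyl groups.

The forecaster reasoned that several features of the reactant should ease the step compared with a plain hydrocarbon case. It reasoned that cutting the bond at the quaternary carbon would take pressure off that centre, and that the new alkene with its four carbon substituents would be well stabilised. The amino group was expected to support C2 while its bond to C8 gives. The hydroxyl group was expected to make H1 easier to hand over to C7. Against this, the forecaster thought that the small fragment would offer a weaker pull than a carbonyl product would. On balance it expected a barrier somewhat under what it judged typical for unactivated cases. For the geometry, the forecaster pictured C8-C2 as clearly stretched, and it expected H1 to sit roughly between C1 and C7. The forecaster judged bond breaking and bond making to be about equally advanced, and so it expected a central transition state.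

The saddle point and the energies are the RGD1 data set's: electronic energies at B3LYP-D3/TZVP in the gas phase, each side as the set optimised it, each molecule on its own. The set assigned the saddle point to this reaction with a trained classifier and reports no path followed from it at a DFT level. Bond orders (Wiberg, IAO basis) and IAO charges are ours, at B3LYP-D3(BJ)/def2-SVP on the set's geometries.

At the saddle point the reacting atoms form a ring of six atoms. For the hydrogen being handed over, the optimised structure has an H1-C1 distance of 1.31 Å at the transition state. On that length: the forecast of 1.40 Å for H1-C1 is 0.09 Å longer than the calculated value and counts as a hit. On the receiving side the same picture shows a C7-H1 distance of 1.49 Å. Between the two carbon atoms the structure has a C8-C2 distance of 2.48 Å. The forecast of 2.15 Å for C8-C2 is 0.33 Å shorter than the calculated value.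

The bond orders say how much of each change is present in this one picture: C7-H1 has made 40% of its change in bond order, and H1-C1 has made 44% of its change in bond order. For the third bond, C8-C2 has made 71% of its change in bond order. Across the set, the three forming and breaking bonds have made 52% of their change in bond order on average. As to where the saddle point sits between the two sides, the blind forecast that the transition state would be central holds: this is a central transition state.

Now the energies. The calculation finds a reaction energy that comes to 13.4 kcal/mol. For the way back there is a 35.0 kcal/mol reverse barrier above the separate products. In the forward direction the climb is a 48.4 kcal/mol barrier above the reactant. Against this height, the blind forecast of 41.0 kcal/mol for the barrier lies 7.4 kcal/mol under the calculated value.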